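The drawing shows a carbon with two hydrogens and a doubly bonded nitrogen, facing a carbon with one hydrogen and a doubly bonded oxygen, next to a nitrogen that bears a methyl group: `N=[CH2:8].C[NH:6][CH:3]=O>>[H]/N=[CH:8]/[NH:6]C.O=[CH2:3]`. The bonds that change in this step: a carbon-hydrogen bond forms, a carbon-nitrogen bond forms, a carbon-hydrogen bond breaks and a carbon-nitrogen bond breaks; the members of its class, steps that start from two molecules, drawn from a public data set and recomputed here, share this pattern. Of a structure only the changing bonds, and which of them have an atom in common, decide on membership; 9 non-hydrogen atoms is the largest member's size.

One partner is methanimine: C8 carries H8 and a second hydrogen, and a double bond joins it to a nitrogen with one hydrogen of its own. The other partner is a formamide with a methyl group on nitrogen: C3 carries one hydrogen and a doubly bonded oxygen, and N6 bears the methyl group, one hydrogen and the single bond to C3. The C8-H8 bond breaks and the N6-C3 bond breaks. At the saddle point the reacting atoms C3, H8, C8 and N6 form a ring of four atoms. New in the products are two bonds. The new N6-C8 bond makes a formamidine, in which C8 bears one hydrogen, the doubly bonded nitrogen and N6. The new C3-H8 bond makes formaldehyde, in which C3 bears two hydrogens and the oxygen.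

On geometries from B3LYP-D3(BJ)/def2-SVP throughout: electronic energies in the gas phase, with barriers from the separated molecules. Between M06-2X/def2-TZVP and ωB97M-V/def2-TZVP this step's barrier moves by +1.1 kcal/mol: from 64.9 kcal/mol to 66.0 kcal/mol. In its class, 60 steps computed alike, the same change comes to +1.0 kcal/mol in the median and to between -0.5 kcal/mol and +1.5 kcal/mol in eight of ten: this step lies inside that span. A median move of +1.0 kcal/mol is less than the scatter around it: the allowance counts for more than the median; what carries over to a next step computed alike is the barrier at M06-2X/def2-TZVP plus the class's median, with an allowance of 1.5 kcal/mol, as an estimate of the barrier at ωB97M-V/def2-TZVP: of the steps counted, eight of ten or more bear that out. With nothing added this step's barriers at M06-2X/def2-TZVP and at ωB97M-V/def2-TZVP lie 1.1 kcal/mol apart; once the median is added the distance is 0.1 kcal/mol (the sum: 65.9 kcal/mol): within the allowance. This step belongs to the 60 steps counted.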